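Here is the reaction, and you start from the groups that sit on or next to its reacting atoms: `Fc1ccc([N:8]=[N+:5]=[N-:9])cc1.CS[C:1]#[C:3]C>>CS[c:1]1[n:9][n:5][n:8](-c2ccc(F)cc2)[c:3]1C`. What hangs on the azide, `Fc1ccc([N:8]=[N+:5]=[N-:9])cc1`? N8 carries a benzene ring, and that ring has a fluorine atom on the carbon para to the one bonded to N8. N5 stands in the middle of the nitrogen chain and carries the formal positive charge. Terminal N9 carries the formal negative charge and bears no group at all. And the alkyne, `CS[C:1]#[C:3]C`? C1 bears a methylthio group, so a sulfur atom sits right next to it, and that sulfur has its own methyl group. C3 bears a plain methyl group, so the atom next to it is a carbon. The two ends of the triple bond therefore carry different groups, and you have to keep them apart by their labels.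

The step drawn here, read from left to right, is a 1,3-dipolar cycloaddition of an azide to an alkyne.

Which atoms meet? Read the labels across the arrow to the product, `CS[c:1]1[n:9][n:5][n:8](-c2ccc(F)cc2)[c:3]1C`. N8 is now bonded to C3, and N9 is bonded to C1. The nitrogen with the fluorophenyl group thus stands beside the carbon with the methyl group, and the terminal nitrogen stands beside the carbon with the methylthio group. Two bonds form, N8-C3 and N9-C1, in the same step. What breaks? Nothing, as drawn: every atom of both molecules is still present in the product, and each group stays on its atom. The methylthio group is still on C1, the methyl group on C3 and the fluorophenyl group on N8. The three nitrogens stay linked in their old sequence, N8 to N5 to N9, and C1 stays linked to C3. The triple bond of the alkyne has become a bond of the new ring, and so has the azide's double bond between N5 and N9. What you get is a triazole, a ring of five atoms: three nitrogens in a row and two carbons.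

So you have the two ends of the path in front of you. Where between them does the saddle point lie, and where does this step stand among its like?

Energies are electronic, at B3LYP-D3(BJ)/def2-SVP in the gas phase, counted from the complex of the two partners; how far a bond has come means the share made of its change in Wiberg bond order between the path's two ends. This step's barrier is 22.4 kcal/mol and its reaction energy -61.5 kcal/mol. The saddle point has N8-C3 at 2.24 Å (bond order 0.25) and N9-C1 at 2.15 Å (bond order 0.31). There the two forming bonds have come 22% of their way on the mean; in its class, 153 steps computed alike, the median is 22% and eight of ten lie between 21% and 24%: this step lies at that median. Cut in two at their median reaction energy, -66.5 kcal/mol, these steps stand so: the more downhill half has its saddle points at a median of 21%, the other half at 22%: within a point of each other: in this class the two halves do not part; this step is of the less downhill half. Three classes computed alike, in the order of their median reaction energies, each with that median and with the median of how far the bonds have come at its saddle points: this step's class, 153 steps: -66.5 kcal/mol, 22%; a six-electron ring closure of a dienylketene to a cyclohexa-2,4-dienone, 118 steps: -28.6 kcal/mol, 27%; a [1,5]-sigmatropic shift of a silyl group around a cyclopentadiene ring, 209 steps: +1.8 kcal/mol, 51%. On a next step of this step's class allow for 2 points to either side of the class's median: eight of ten or more of its steps lie within that.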